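The bonds that have to be made in `C/[N+:1]([CH2-:6])=[CH:7]/C.CO[CH:2]=[CH2:4]>>CO[C@@H:2]1[CH2:6][N:1](C)[C@H:7](C)[CH2:4]1` are C7-C4 and C6-C2. The step drawn here, read from left to right, is a 1,3-dipolar cycloaddition of an azomethine ylide to an alkene. On the left stands the ylide `[CH2-:6]/[N+:1](C)=[CH:7]\C`, in which C6 is a methylene end carrying the formal negative charge, N1 carries the formal positive charge, and C7-N1 is drawn as a double bond. Its partner is the methyl vinyl ether `[CH2:4]=[CH:2]OC`, whose double bond C4-C2 runs from a bare methylene end, C4, to C2, the carbon with the methoxy group. On the right stands one molecule, `CO[C@H:2]1[CH2:4][C@@H:7](C)[N:1](C)[CH2:6]1`, a neutral pyrrolidine with a ring of five atoms: N1, C6, C2, C4 and C7. The new bond C7-C4 ties the methyl-bearing carbon of the ylide to the bare methylene end, and the new bond C6-C2 ties the methylene end of the ylide to the methoxy-bearing carbon. C7-N1 drops to a single bond, and C4-C2 drops to a single bond. A methyl group stands on N1, and C7 and C2 are stereocentres in the product.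

Each reaction energy is the difference between the separate, relaxed molecules of the two sides: what the product side has, less what the reactant side has; in this class two molecules become one; everything here is at B3LYP-D3(BJ)/def2-SVP in the gas phase, the geometries and harmonic frequencies too; 298.15 K, every species an ideal gas at 1 atm. In electronic energy the reaction energy is -62.3 kcal/mol, in free energy -43.4 kcal/mol: this step's correction comes to +18.9 kcal/mol. The entropy term alone comes to +14.9 kcal/mol: the product is one molecule where two moved and turned freely, and that motion is now vibration; zero-point energy and thermal enthalpy make up the other +4.0 kcal/mol of the correction. Over 22,021 computed steps of every class in which two molecules become one (up to 28 non-hydrogen atoms), the middle one of the corrections is +18.1 kcal/mol; four in five stay between +16.1 kcal/mol and +19.7 kcal/mol; so a step of no known class is estimated by its electronic reaction energy plus 18.1 kcal/mol, with 2.0 kcal/mol as the margin. That count is mostly of cycloadditions, though, and a whole class of any kind can lie outside its margin, often at about 15 kcal/mol. For the 449 steps counted in this class alone the correction has a median of +18.7 kcal/mol and spans +17.6 kcal/mol to +19.7 kcal/mol in four cases of five; this step's own correction lies inside that range. On a further step of the class the estimate of the reaction energy in free energy is its electronic reaction energy plus 18.7 kcal/mol, give or take 1.1 kcal/mol, as far as that range reaches from the median; both margins are on the correction between the two kinds of energy, neither on the level's own error. This step by the coarser rule: -44.2 kcal/mol, against -43.4 kcal/mol from the calculation, a gap of 0.8 kcal/mol, inside that rule's margin of 2.0 kcal/mol. The class's rule yields -62.3 kcal/mol plus 18.7 kcal/mol, that is -43.6 kcal/mol, and leaves 0.2 kcal/mol to the computed -43.4 kcal/mol: inside the class's margin of 1.1 kcal/mol; on this step the class's rule is the closer of the two.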